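This case begins with what the forecaster could see and what it could not: it had the structures, the bonds that change, the level and the medium, and it had none of the computed energies, lengths or charges. The step as drawn is `C[NH:7]C.C[C:2](C)(C)[C:9]#N>>C[CH:2](C)C.C[N:7](C)[C:9]#N`. Partner A is `C[NH:7]C`, which bears H7 and N7, and partner B is `C[C:2](C)(C)[C:9]#N`, which bears C2 and C9. In the drawing, C2 carries three methyl groups and the cyano group, while N7 carries two methyl groups and H7. C2-C9 breaks and N7-H7 breaks, while C2-H7 forms and C9-N7 forms, and the reacting atoms C2, C9, N7 and H7 make up a ring of four atoms at the transition state.

The forecaster reasoned that an exchange between two ordinary single bonds in such a ring, with no metal to assist it, would be forbidden in the orbital sense. It reasoned that the triple bond at C9 could accept electron density from the nitrogen lone pair. The forecaster argued that this addition-like approach would be easier than the migration of a saturated carbon. The forecaster guessed a figure for the barrier on these considerations. It judged that the bonds lost and the bonds gained would roughly balance, and that the transition state should therefore be central. The forecaster expected the forming C9-N7 bond to be still long at that point, and it expected the breaking N7-H7 bond to be clearly stretched.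

The energies come next. For all that comes, energies are given in electronic energy at ωB97M-V/def2-TZVP//B3LYP-D3(BJ)/def2-SVP in the gas phase, unless something else is named, and a barrier is counted from the complex of the two partners. The two ends of the path are separated by a reaction energy of 8.1 kcal/mol in electronic energy between the minima at the two ends of the path at ωB97M-V/def2-TZVP//B3LYP-D3(BJ)/def2-SVP in the gas phase. At this level the step lies uphill of the rough balance that the forecaster expected between the bonds lost and the bonds gained. The cost of shaping the two partners for the saddle point comes first: the electronic distortion energy of partner B at B3LYP-D3(BJ)/def2-SVP in the gas phase, 70.4 kcal/mol, is larger than that of partner A, 14.8 kcal/mol. Next comes an electronic interaction energy of -0.8 kcal/mol between the two distorted partners at the transition state at B3LYP-D3(BJ)/def2-SVP in the gas phase. Three methods can be set side by side for the climb itself: on the geometries optimised at B3LYP-D3(BJ)/def2-SVP, the saddle point's and those of the minima on both sides, the barrier in electronic energy above the complex of the two partners in the gas phase comes to 92.2 kcal/mol at B3LYP-D3(BJ)/def2-SVP, 97.2 kcal/mol at M06-2X/def2-TZVP and 98.0 kcal/mol at ωB97M-V/def2-TZVP. The blind forecast of 60.0 kcal/mol for the barrier in electronic energy above the complex of the two partners at ωB97M-V/def2-TZVP//B3LYP-D3(BJ)/def2-SVP in the gas phase came out 38.0 kcal/mol too low.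

The geometry can now be taken bond by bond. For the hydrogen on nitrogen, the optimised structures have N7-H7 at 1.02 Å at the reactant end of the path and N7-H7 at 1.18 Å at the transition state. The forecast of 1.35 Å for N7-H7 came out 0.17 Å too long. The bond to the cyano carbon appears with C9-N7 at 1.33 Å at the product end of the path and C9-N7 at 1.47 Å at the transition state. The forecast of 2.00 Å for C9-N7 came out 0.53 Å too long. The hydrogen's bond to carbon has C2-H7 at 1.11 Å at the product end of the path and C2-H7 at 1.60 Å at the transition state. The bond that the cyano group leaves shows C2-C9 at 1.48 Å at the reactant end of the path and C2-C9 at 2.22 Å at the transition state.

Electronic structure is the remaining question. Here the charges are IAO charges and the bond orders are of Wiberg's kind, in the IAO basis, at B3LYP-D3(BJ)/def2-SVP. Partner A has given up 0.52 e of charge at the transition state, and partner B has taken up 0.52 e of charge at the transition state. On the nitrogen the calculation has -0.39 e on N7 at the reactant end of the path and -0.12 e on N7 at the transition state. The carbon receiving the hydrogen has 0.04 e on C2 at the reactant end of the path and -0.19 e on C2 at the transition state.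

The sequence of events can be stated next. The path has a single stage. Along the path C9-N7 changes before N7-H7, and along the path N7-H7 and C2-H7 change together. At the saddle point itself, the computed structure carries C9-N7 with a bond order of 0.90 at the transition state and C2-C9 with a bond order of 0.30, alongside N7-H7 with a bond order of 0.54. The fourth bond is C2-H7 with a bond order of 0.23. C9-N7 has covered 75% of the way to its product bond order, and C2-C9 has covered 71% of the way to its product bond order. N7-H7 has covered 41% of the way to its product bond order, and C2-H7 has covered 25% of the way to its product bond order. On average the four forming and breaking bonds stand at 53% of their change in bond order. The blind forecast that the transition state would be central holds: the saddle point is central.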